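Let us start with what is drawn on the board, `O[C:5]([OH:7])=[C:2](O)[CH2:9]O`. C5 carries two hydroxyl groups, one of them O7 with its hydrogen H7, and it is double-bonded to C2. C2 bears a hydroxyl group of its own and is joined to C9. C9 is a methylene carbon with a hydroxyl group, and H9 is one of its hydrogens. On the product side we have `O[C:5](=[O:7])/[C:2](O)=[CH:9]\O` and dihydrogen, `[H][H]`. So we can read the bookkeeping directly. H7-H9 forms. C9-H9 breaks and O7-H7 breaks. C5-C2 drops to a single bond, C9-C2 rises to a double bond, and C5-O7 rises to a double bond. The reacting atoms O7, C5, C2, C9, H9 and H7 make a ring of six atoms at the transition state.

What would one say from the structures alone? The forecaster reasoned that losing either hydrogen alone would leave a costly radical or ion pair, so it expected no intermediate and a path in one stage. The forecaster thought that H7 on oxygen would be protic and H9 would be hydridic, and that this polarity should help the two hydrogens to bond. Even so, it reasoned that two strong sigma bonds should have to be partly broken ahead of any compensation from the new bonds, so the barrier was expected to be costly. The forecaster mistakenly judged the bond from C9 to H9 to be the weaker of the two breaking bonds (the enolic O7-H7 is the easier to break homolytically), so it expected C9-H9 to change before O7-H7. The transition state was expected to be central.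

Now we walk along the path. Two conventions go on the board beforehand: barriers are counted from the minimum at the reactant end of the path; unless something else is named they are given in electronic energy, in the gas phase, at B3LYP-D3(BJ)/def2-SVP, and the bond orders are of Wiberg's kind, in the IAO basis.

We look at the gap between the two hydrogens and at the two bonds that hold them, near the reactant end of the stretch: 1% into the stretch of the path in which the bonds change, the electronic energy at B3LYP-D3(BJ)/def2-SVP in the gas phase stands at 16.6 kcal/mol above the minimum at the reactant end of the path; H7-H9 is 1.50 Å long (bond order 0.04), C9-H9 is 1.17 Å long (0.87), O7-H7 is 0.99 Å long (0.79).

Next we want the top of the path. The climb comes out as a barrier of 40.8 kcal/mol in electronic energy above the minimum at the reactant end of the path at B3LYP-D3(BJ)/def2-SVP in the gas phase. On the same geometries, the second level has a barrier of 47.7 kcal/mol in electronic energy above the minimum at the reactant end of the path at ωB97M-V/def2-TZVP//B3LYP-D3(BJ)/def2-SVP in the gas phase. As to the height: the blind forecast of 62.0 kcal/mol for the barrier in electronic energy above the minimum at the reactant end of the path at B3LYP-D3(BJ)/def2-SVP in the gas phase came out 21.2 kcal/mol too high.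

Where along the stretch does that top sit? In the calculation, the transition state comes at 36% of the stretch of the path in which the bonds change. The blind forecast that the transition state would be central holds: judged by how far the bond changes have come, the transition state is central.

What about the two bonds to hydrogen at that place? We find that C9-H9 and O7-H7 are about equally far along at the transition state. Turning to the sequence over the whole path, the blind forecast that C9-H9 would change before O7-H7 along the path does not hold: along the path C9-H9 and O7-H7 change together.

Beyond the top we ask again where H9 and H7 stand relative to each other, to C9 and to O7: 52% into the stretch of the path in which the bonds change, the electronic energy at B3LYP-D3(BJ)/def2-SVP in the gas phase stands at 36.8 kcal/mol above the minimum at the reactant end of the path; H7-H9 is 0.85 Å long (bond order 0.67), C9-H9 is 1.69 Å long (0.20), O7-H7 is 1.49 Å long (0.21).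

That leaves the question of how many stages the path has. The blind forecast that the path would run in one stage holds: along the path the bonds change in one stage.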